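A chlorine atom and a ketone group sit on the ring of the reactant: in `Cl[C:7]1=[CH:3][CH2:4][C:2](=[O:8])[CH2:5]1>>[O+:8]#[C-:2].Cl[C:7]([CH:3]=[CH2:4])=[CH2:5]`, the carbonyl carbon C2 carries O8 and stands between two methylene groups, C4 and C5, while C7 carries the chlorine. The step drawn here, read from left to right, is a cheletropic loss of carbon monoxide from a cyclic ketone to a diene.

What does the ring look like around these groups? It has five atoms, in the order C2, C4, C3, C7, C5 and back to C2. C3 and C7 are joined by the one carbon-carbon double bond of the ring. C3 bears one hydrogen, and C4 and C5 bear two hydrogens each.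

Do the two methylene groups have the same neighbours? They differ as drawn. C5 is bonded to C7, the carbon with the chlorine, whereas C4 is bonded to C3, the carbon with a hydrogen. The chlorine therefore stands next to one of the two methylene groups and two bonds away from the other.

Which bonds break? Two do, C4-C2 and C5-C2, the two ring bonds at the carbonyl carbon. These two breaks release C2 and O8 as carbon monoxide, `[C-:2]#[O+:8]`, where C2-O8 has become a triple bond, with a formal negative charge on C2 and a formal positive charge on O8.

What is new in the carbon chain left behind? The diene `[CH2:4]=[CH:3][C:7](=[CH2:5])Cl` is open, with its atoms in the order C4, C3, C7, C5. C4-C3 rises to a double bond, C7-C5 rises to a double bond, and C3-C7 drops to a single bond. C4 and C5 are now methylene ends.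

Gas phase, electronic energies, barriers from the reactant at its lowest located minimum; the geometries come from B3LYP-D3(BJ)/def2-SVP. This step's barrier is 53.4 kcal/mol at B3LYP-D3(BJ)/def2-SVP and 49.8 kcal/mol at B3LYP-D3(BJ)/def2-TZVP: it moves by -3.6 kcal/mol. That move has a median of -3.5 kcal/mol in its class (378 steps computed alike) and runs from -4.0 kcal/mol to -2.7 kcal/mol in eight of ten: this step lies inside that span. Add the class's median to a barrier at B3LYP-D3(BJ)/def2-SVP: in eight of ten or more of these steps the sum lay within 0.8 kcal/mol of the barrier at B3LYP-D3(BJ)/def2-TZVP; on a next step of the class allow for as much. On this step itself 53.4 kcal/mol with the median added gives 49.9 kcal/mol, 0.1 kcal/mol from the 49.8 kcal/mol at B3LYP-D3(BJ)/def2-TZVP: within that allowance.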